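`CC(=O)c1ccc([C@@H:7]2[CH:4]=[CH:1][CH2:8][S:6]2(=O)=O)cc1`

I start with what is drawn. Every reactant is a five-membered ring. The ring holds one sulfur and four carbons. The sulfur, S6, carries two oxygens and is joined to the ring carbons C7 and C8. C8 is a plain methylene and bears no group in any member. C7 bears one hydrogen and the group that varies. C7 is joined to C4, C4 is double-bonded to C1, and C1 is joined to C8. That closes the ring. I commit to this reading and move on.

Next, what has to happen. I write one member out in full: `CC(=O)c1ccc([C@@H:7]2[CH:4]=[CH:1][CH2:8][S:6]2(=O)=O)cc1>>CC(=O)c1ccc(/[CH:7]=[CH:4]/[CH:1]=[CH2:8])cc1.O=[S:6]=O`. C7-S6 breaks. C8-S6 breaks. S6 leaves with its two oxygens as `O=[S:6]=O`. C7-C4 rises to a double bond. C1-C8 rises to a double bond. C4-C1 drops to a single bond. An open chain of four carbons stays behind, and the varying group sits at its C7 end. The ring and the bonds that change are shared by all five members. The group on C7 is the one thing that differs, and it sits directly on a carbon that loses its bond to S6.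

Which atom of the group touches C7? That is how I sort them. In the reactant `CC(=O)c1ccc([C@@H:7]2[CH:4]=[CH:1][CH2:8][S:6]2(=O)=O)cc1` a carbon of a benzene ring sits on C7, and the acetyl group stands across that ring. In the reactant `O=C([C@H:7]1[CH:4]=[CH:1][CH2:8][S:6]1(=O)=O)C(F)(F)F` C7 carries a carbonyl carbon, and that carbon bears a trifluoromethyl group. In the reactant `O=[N+]([O-])[C@@H:7]1[CH:4]=[CH:1][CH2:8][S:6]1(=O)=O` the nitro nitrogen sits on C7, with its formal plus charge and its two oxygens. These three go into one group: the atom on C7 is itself unsaturated as drawn. The other two have a saturated carbon there. In the reactant `CC(C)(C)[C@@H]1C=CCS1(=O)=O` it is a quaternary carbon with three methyl groups. In the reactant `COC[C@@H]1C=CCS1(=O)=O` it is a methylene carbon, and that methylene carries the methoxy oxygen. So I have two groups, three members and two members.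

From these structures one would expect the group on C7 to set the ranking of the barriers. The forecaster reasoned that an acceptor on C7 would conjugate with the new double bond at C7-C4. It reasoned that such a group would stabilise partial radical or anionic character at C7 as S6 departed. It expected the lowest barrier from the nitro member as the strongest acceptor. The trifluoroacetyl member should come next as a strongly withdrawing carbonyl. The 4-acetylphenyl member should sit third, since it would conjugate through a ring and more weakly. The forecaster judged that the tert-butyl group would bring no conjugation. It reasoned that the size of the group would cost the reactant energy that would come back as C7 flattened, and that this would place the member fourth. The forecaster expected the highest barrier from the methoxymethyl member, with neither conjugation nor that relief and a weak inductive pull through one carbon.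

I want numbers now. Unless something else is named, an energy here is an electronic energy at ωB97M-V/def2-TZVP on geometries from B3LYP-D3(BJ)/def2-SVP in the gas phase, and a barrier is counted from the reactant at its lowest located minimum.

The five barriers. The blind forecast that the barriers would rise in the order the nitro member, the trifluoroacetyl member, the 4-acetylphenyl member, the tert-butyl member and the methoxymethyl member does not hold: in rising order of the barrier in electronic energy above the reactant at its lowest located minimum at ωB97M-V/def2-TZVP//B3LYP-D3(BJ)/def2-SVP in the gas phase: the trifluoroacetyl member, 29.1 kcal/mol, and the 4-acetylphenyl member, 29.4 kcal/mol, about the same; the nitro member, 30.7 kcal/mol, and the tert-butyl member, 31.0 kcal/mol, about the same; the methoxymethyl member, 33.9 kcal/mol. The spread across the five comes out as a range of 4.8 kcal/mol between the lowest and the highest value of the barrier in electronic energy above the reactant at its lowest located minimum at ωB97M-V/def2-TZVP//B3LYP-D3(BJ)/def2-SVP in the gas phase in the series. Beside it stands a range of 5.8 kcal/mol between the lowest and the highest value of the barrier in electronic energy above the reactant at its lowest located minimum at B3LYP-D3(BJ)/def2-SVP in the gas phase in the series.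

I look next at the whole reaction, from the ring to the two separate products. In rising order of the reaction energy in electronic energy between the separate, relaxed molecules of the two sides at ωB97M-V/def2-TZVP//B3LYP-D3(BJ)/def2-SVP in the gas phase: the trifluoroacetyl member, 8.6 kcal/mol, and the nitro member, 9.1 kcal/mol, about the same; the 4-acetylphenyl member, 13.3 kcal/mol; the tert-butyl member, 16.0 kcal/mol; the methoxymethyl member, 17.3 kcal/mol.

Does the reaction energy go along with the barrier here?

Among the five members, in six of the seven pairs that differ in both, the lower barrier in electronic energy above the reactant at its lowest located minimum at ωB97M-V/def2-TZVP//B3LYP-D3(BJ)/def2-SVP in the gas phase goes with the lower reaction energy between the separate, relaxed molecules of the two sides, in the other one with the higher; in one further pair the barrier differs though the reaction energy does not.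

I turn now to the saddle point itself. The bond orders are of Wiberg's kind, in the IAO basis and the charges are IAO charges, at B3LYP-D3(BJ)/def2-SVP. I begin at the atom that leaves. The three members with an unsaturated atom on C7 show S6 with a charge of 1.52 e at the transition state of the 4-acetylphenyl member, S6 with a charge of 1.55 e at the transition state of the trifluoroacetyl member and S6 with a charge of 1.56 e at the transition state of the nitro member. The two members with a saturated carbon on C7 show S6 with a charge of 1.50 e at the transition state of the tert-butyl member and S6 with a charge of 1.52 e at the transition state of the methoxymethyl member.

Does the charge on S6 go along with the barrier here?

Among the five members, in three of the four pairs that differ in both, the lower barrier in electronic energy above the reactant at its lowest located minimum at ωB97M-V/def2-TZVP//B3LYP-D3(BJ)/def2-SVP in the gas phase goes with the more positive charge on S6 at the transition state, in the other one with the less positive; in four further pairs the barrier differs though that charge does not.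

Next comes the place of the saddle point on the path. The transition state is central in all five members. Now the same thing bond by bond, for the group with the unsaturated atom: the two breaking bonds have made 54% of their change in bond order on average at the transition state of the 4-acetylphenyl member, the two breaking bonds have made 53% of their change in bond order on average at the transition state of the trifluoroacetyl member and the two breaking bonds have made 51% of their change in bond order on average at the transition state of the nitro member. For the saturated pair, the two breaking bonds have made 56% of their change in bond order on average at the transition state of the tert-butyl member, and the two breaking bonds have made 54% of their change in bond order on average at the transition state of the methoxymethyl member.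

One question is left for me: how evenly is the change shared between C7-S6 and C8-S6? In rising order of the synchronicity at the transition state: the 4-acetylphenyl member, 0.85, and the trifluoroacetyl member, 0.86, and the nitro member, 0.89, about the same; the tert-butyl member, 0.96, and the methoxymethyl member, 0.99, about the same. Two members have a fact of their own here. C7-S6 and C8-S6 are about equally far along at the transition state of the tert-butyl member, and C8-S6 and C7-S6 are about equally far along at the transition state of the methoxymethyl member.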